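In `[CH:6]#[N+:7][CH2-:9].C[C:2](C)=[CH:5]C=O>>C[C:2]1(C)[CH2:9][N:7]=[CH:6][C@H:5]1C=O`, do C6-C5 and C9-C2 have to be made, and does anything have to break?

As drawn, from left to right, this step is a 1,3-dipolar cycloaddition of a nitrile ylide to an alkene.

Yes, C6-C5 and C9-C2 are the two new bonds, and the drawing shows no bond lost outright. In the ylide, C6 carries one hydrogen and a triple bond to N7, N7 bears the formal positive charge, and C9 is a methylene end with the formal negative charge. The alkene is an unsaturated aldehyde: C2 bears two methyl groups, C5 bears one hydrogen and the formyl group, and C5-C2 drops to a single bond. The new bonds tie C6 to C5 and C9 to C2, closing a five-membered ring of C2, C9, N7, C6 and C5 in the product. The ylide's triple bond stands there as a double bond, the formal charges are gone, and C5 is a stereocentre as drawn.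

As its zero a barrier has the separated molecules; all barriers rest on electronic energies from B3LYP-D3(BJ)/def2-SVP; the geometries are those optimised in the gas phase, and a solvent model enters by single-point energies on them. For this step a barrier of 3.3 kcal/mol in the gas phase stands beside one of 3.7 kcal/mol in a conductor-like polarizable continuum model of toluene: a change of +0.4 kcal/mol. Across the 166 steps counted in this class, eight of ten shifts lie from +0.5 kcal/mol to +1.5 kcal/mol, around a median of +1.0 kcal/mol; this step belongs to those counted and lies below that span. Turning to a further step of this class, to get the barrier in the conductor-like model of toluene, add 1.0 kcal/mol to the one in the gas phase, the margin being 0.5 kcal/mol, the farthest that the span runs from its median; such a margin leaves the continuum model's own error aside. With this step's own numbers the rule reads 3.3 kcal/mol plus 1.0 kcal/mol, or 4.3 kcal/mol, and the calculation in the conductor-like model of toluene has 3.7 kcal/mol; the two lie 0.6 kcal/mol apart, outside the margin; had nothing been added, only 0.4 kcal/mol would lie between the two: this step is served better without the rule.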